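`C[CH-:5]/[NH+:1]=[CH:9]/N.[CH4:8]`

Reading the left side of the drawing, a methyl group and one hydrogen sit on C5, an amino group and one hydrogen sit on C9, and N1, bonded to both carbons, bears one hydrogen: `C[CH-:5]/[NH+:1]=[CH:9]/N.[CH4:8]>>C[CH:5]([NH:1][CH2:9]N)[CH3:8]`. The bonds that change in this step: a carbon-carbon bond forms, a carbon-hydrogen bond forms, a carbon-hydrogen bond breaks and a carbon-nitrogen double bond becomes a single bond; the members of its class, steps that start from two molecules, drawn from a public data set and recomputed here, share this pattern. The sorting looks at the changing bonds and at which of them share an atom, at nothing beyond in the molecules; the members hold up to 10 non-hydrogen atoms.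

One partner is a short chain of C5, N1 and C9 with two formal charges in plain view: minus on C5 and plus on N1. A double bond joins N1 to C9. The other partner is methane, and it offers C8 with H8 and three further hydrogens. In this step C8-H8 breaks, and the two atoms it held end up on different carbons of the chain. C5-C8 forms as the new carbon-carbon bond. C9-H8 forms as the new carbon-hydrogen bond, and C9-N1 drops to a single bond. At the saddle point the reacting atoms C5, C8, H8, C9 and N1 form a ring of five atoms. The two molecules end as one neutral open chain, with both formal charges gone: C5 now bears two methyl groups and one hydrogen, and C9 bears two hydrogens beside its amino group.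

Electronic energies in the gas phase, barriers from the separated molecules; both levels on geometries from B3LYP-D3(BJ)/def2-SVP. 40.4 kcal/mol at M06-2X/def2-TZVP, 39.0 kcal/mol at ωB97M-V/def2-TZVP: this step's barrier moves by -1.4 kcal/mol between the two. Among the 78 steps of its class computed alike the median move is -1.2 kcal/mol; between -1.8 kcal/mol and -0.5 kcal/mol lie eight of ten: this step lies inside that span. For a next step of this class computed alike, add the class's median to its barrier at M06-2X/def2-TZVP and allow 0.7 kcal/mol either way for the barrier at ωB97M-V/def2-TZVP: it held in eight of ten or more of these steps. If nothing is added, this step's barrier at M06-2X/def2-TZVP is 1.4 kcal/mol off the one at ωB97M-V/def2-TZVP; with the median added the sum reads 39.2 kcal/mol and misses by 0.2 kcal/mol: within the allowance. This step is one of the 78 steps counted.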